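`CC(C)(C)OC(=O)[C@@:2]1(C)[CH2:5][C:7](=O)[O:9]1`

C2 carries a methyl group and a tert-butyl ester group, its ring neighbour C5 is a methylene, and C7 is a carbonyl carbon: `CC(C)(C)OC(=O)[C@@:2]1(C)[CH2:5][C:7](=O)[O:9]1>>CC(C)(C)OC(=O)[C:2](C)=[CH2:5].O=[C:7]=[O:9]`. The step drawn here, read from left to right, is a loss of carbon dioxide from a beta-lactone ([2+2] cycloreversion to an alkene). The left side is one molecule, `CC(C)(C)OC(=O)[C@@:2]1(C)[CH2:5][C:7](=O)[O:9]1`, a four-membered lactone ring with the tert-butyl ester group on it. Going round that ring gives C2, C5, C7, O9 and back to C2, with O9 as the ring oxygen and a second oxygen on C7 as the carbonyl oxygen. C2 has four different groups on it, which makes it a stereocentre on the left. The right side is two molecules. `[CH2:5]=[C:2](C)C(=O)OC(C)(C)C` is the tert-butyl ester of methacrylic acid, and `O=[C:7]=[O:9]` is carbon dioxide, made up of C7, O9 and the carbonyl oxygen. C5-C7 breaks and C2-O9 breaks; these two ring bonds are gone on the product side. C5-C2, a single bond in the ring, rises to a double bond, and C5 ends as a terminal methylene with its two hydrogens. O9-C7 also rises to a double bond. The ester carbonyl carbon on C2 now stands directly next to the alkene.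

Only the level of the energy changes: the geometries are those of B3LYP-D3(BJ)/def2-SVP; reaction energies are differences between the separate, relaxed molecules of the two sides; all energies are electronic energies in the gas phase. For this step the calculation gives a reaction energy of -10.7 kcal/mol at B3LYP-D3(BJ)/def2-SVP and of -16.4 kcal/mol at B3LYP-D3(BJ)/def2-TZVP: the reaction energy shifts by -5.7 kcal/mol. For this class (172 counted steps), the shift has a median of -6.0 kcal/mol, eight of ten from -6.7 kcal/mol to -5.1 kcal/mol; this step, one of those counted, lies inside that span. Given a further step of the class, take 6.0 kcal/mol off its reaction energy at B3LYP-D3(BJ)/def2-SVP to estimate the one at B3LYP-D3(BJ)/def2-TZVP, with a margin of 0.9 kcal/mol (how far the span above reaches from its median); that margin is on the change of level alone. On this step: -10.7 kcal/mol less 6.0 kcal/mol gives -16.7 kcal/mol, where B3LYP-D3(BJ)/def2-TZVP gives -16.4 kcal/mol; 0.3 kcal/mol apart, inside the margin.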